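A: Start with the reactant, `[H]/[N:8]=[C:9](/C(N)=O)[CH:6](N)[OH:2]`. The imine carbon C9 carries the primary amide group and is double-bonded to N8, which holds one hydrogen. Its neighbour C6 carries one hydrogen, an amino group and the hydroxyl oxygen O2.

B: And the product, `NC(=O)C1(O)NC1N`?

A: There C6, N8 and C9 make up a three-membered ring. C9 keeps the amide group and now holds the hydroxyl group. C6 keeps its amino group and its hydrogen.

B: So which bonds have to change?

A: C6-N8 forms and closes the ring. C9-O2 forms. C6-O2 breaks. The hydroxyl group moves from one carbon to the neighbouring carbon, with its hydrogen still on O2. C9-N8 drops to a single bond.

B: Which atoms take part at the saddle point?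

A: The reacting atoms O2, C6, N8 and C9 form a ring of four atoms there.

B: Where do the geometries come from?

A: The saddle point and the minima on both sides of it were optimised at B3LYP-D3(BJ)/def2-SVP in the gas phase. Each of the three other levels is a single point on those geometries. One convention for what comes next: energies are given in electronic energy at B3LYP-D3(BJ)/def2-SVP in the gas phase, unless something else is named, and a barrier is counted from the minimum at the reactant end of the path.

B: Then the open questions. How does the barrier respond when the level changes? Which way does each change go, and by how much?

A: Take the levels one by one, beginning with the one that keeps the basis set. The calculation gives this result: set against B3LYP-D3(BJ)/def2-SVP, B3LYP/def2-SVP//B3LYP-D3(BJ)/def2-SVP moves the barrier, counted from the minimum at the reactant end of the path, by 0.2 kcal/mol, which counts as about the same, both in electronic energy in the gas phase.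

B: Now the two levels with the other basis set.

A: For one of them the calculation finds that, set against B3LYP-D3(BJ)/def2-SVP, M06-2X/def2-TZVP//B3LYP-D3(BJ)/def2-SVP raises the barrier, counted from the minimum at the reactant end of the path, by 3.5 kcal/mol, both in electronic energy in the gas phase.

B: And the other?

A: For that one the calculation finds that, set against B3LYP-D3(BJ)/def2-SVP, ωB97M-V/def2-TZVP//B3LYP-D3(BJ)/def2-SVP moves the barrier, counted from the minimum at the reactant end of the path, by 1.0 kcal/mol, which counts as about the same, both in electronic energy in the gas phase.

B: How high are the barriers themselves, in that order?

A: The calculation gives a barrier in electronic energy above the minimum at the reactant end of the path at B3LYP-D3(BJ)/def2-SVP in the gas phase that comes to 50.5 kcal/mol. Next the calculation gives a barrier in electronic energy above the minimum at the reactant end of the path at B3LYP/def2-SVP//B3LYP-D3(BJ)/def2-SVP in the gas phase that comes to 50.7 kcal/mol. Then the calculation gives a barrier in electronic energy above the minimum at the reactant end of the path at M06-2X/def2-TZVP//B3LYP-D3(BJ)/def2-SVP in the gas phase that comes to 53.9 kcal/mol. The fourth value the calculation gives is a barrier in electronic energy above the minimum at the reactant end of the path at ωB97M-V/def2-TZVP//B3LYP-D3(BJ)/def2-SVP in the gas phase that comes to 51.4 kcal/mol.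

B: What about the energy between the two minima?

A: At the geometry's own level the calculation gives a 15.7 kcal/mol reaction energy in electronic energy between the minima at the two ends of the path at B3LYP-D3(BJ)/def2-SVP in the gas phase. Next the calculation gives a 15.4 kcal/mol reaction energy in electronic energy between the minima at the two ends of the path at B3LYP/def2-SVP//B3LYP-D3(BJ)/def2-SVP in the gas phase. Then the calculation gives a 12.6 kcal/mol reaction energy in electronic energy between the minima at the two ends of the path at M06-2X/def2-TZVP//B3LYP-D3(BJ)/def2-SVP in the gas phase. The fourth value the calculation gives is a 14.5 kcal/mol reaction energy in electronic energy between the minima at the two ends of the path at ωB97M-V/def2-TZVP//B3LYP-D3(BJ)/def2-SVP in the gas phase.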